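The bonds to be made and broken are those between the labelled atoms of `C=[C:2](C)[C@@H:8](N)[C:6](=O)[NH2:4]>>N[CH:8]=[C:6]=O.C=[C:2](C)[NH2:4]`. A carbon-nitrogen bond forms, a carbon-carbon bond breaks, a carbon-nitrogen bond breaks and a carbon-carbon single bond becomes a double bond: this step and the other members of its class, steps that start from one molecule, taken from two public data sets and computed anew, share this pattern of bonds. The sorting looks at the changing bonds and at which of them share an atom, at nothing beyond in the molecule; the members hold up to 10 non-hydrogen atoms. The reactant is a single open-chain amide. C8 is a stereocentre bearing one hydrogen and an amino group, and it joins two carbon neighbours. One is C2, the central alkene carbon of an isopropenyl group, which also carries a methyl group and a double bond to a methylene end. The other is C6, the carbonyl carbon of a primary amide, which carries the oxygen and the nitrogen N4 with its two hydrogens. N4 and C2 share no bond in the reactant; C6 and C8 stand between them along the chain. The new bond C2-N4 forms, C6-N4 breaks, C8-C2 breaks, and C8-C6 rises to a double bond. At the saddle point the reacting atoms C2, C8, C6 and N4 form a ring of four atoms. The step yields two molecules. One is an aminoketene, in which C8 bears its hydrogen and amino group and a double bond to C6, and C6 bears the oxygen as its sole other partner. The other is an enamine, in which C2 bears N4 as an amino group in place of C8. One level throughout, B3LYP-D3(BJ)/def2-SVP, gas phase, geometries and harmonic frequencies included; in this class one molecule passes through the saddle point; each barrier is taken from the minimum at the reactant end of the path. The zero-point energy is the vibrational energy left at absolute zero; the saddle point's share less the starting point's is added to the electronic barrier. This step's barrier goes from 91.7 kcal/mol in electronic energy to 88.8 kcal/mol with zero-point energy: by -2.9 kcal/mol. Among 387 steps of this class the correction runs from -3.4 kcal/mol to -1.6 kcal/mol in four cases of five, with -2.6 kcal/mol as its median; the step told here lies inside that range. An estimate for a further step of the class: its electronic barrier with 2.6 kcal/mol taken off, give or take 1.0 kcal/mol; at least four counted steps in five bear that out. 91.7 kcal/mol less 2.6 kcal/mol leaves 89.1 kcal/mol; computed: 88.8 kcal/mol; the gap, 0.3 kcal/mol, lies inside the margin.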